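Question: for the step `C/[N:7]=[C:2](\O)N[O:5][CH:8]=O>>C[N:7]([CH:8]=O)[C@:2]1(O)N[O:5]1`, how high is the barrier, how long are C2-O5 and C8-O5 at the saddle point, and where on the path does that saddle point lie?

The forecaster could see the two drawn structures, the list of bonds that change, and the method and medium that were to be used. It could see no energy, no length and no bond order. The drawings say this much. In the reactant `C/[N:7]=[C:2](\O)N[O:5][CH:8]=O` the formyl carbon C8 hangs on the oxygen O5, and N7 is the methyl-bearing nitrogen that is doubly bonded to C2. In the product `C[N:7]([CH:8]=O)[C@:2]1(O)N[O:5]1` the formyl group stands on N7, and O5 is bonded to C2 as a member of a three-membered ring made of C2, O5 and the nitrogen between them. C8-N7 forms, C2-O5 forms, and C8-O5 breaks. The reacting atoms C8, N7, C2 and O5 make a ring of four atoms at the transition state.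

From these structures the forecaster reasoned that N7 attacks C8 with its lone pair while O5 swings over onto C2. It expected the angles at the nitrogen, the carbonyl carbon and the departing oxygen to be awkward in such an arrangement. It thought that the hydroxyl and methyl groups would offer scant electronic help. The forecaster concluded that the barrier should be large. It also expected an energy cost for the step, since a conjugated system would be traded for a small saturated ring. The forecaster inferred that the transition state should be late. C8-O5 was expected to be stretched beyond an ordinary ester bond, and C2-O5 was expected to be short already though not yet at its ring value.

Now the calculation, starting with geometry. The optimised saddle point has a single imaginary frequency of 283i cm-1, so the next thing to ask is which stretches carry that motion. C8-O5 makes up 63% of the stretching of the three forming and breaking bonds in the imaginary mode, and C2-O5 makes up 32% of the stretching of the three forming and breaking bonds in the imaginary mode. The ring-closing contact comes next: the optimised structure shows C2-O5 at 1.98 Å at the transition state, against C2-O5 at 1.38 Å at the product end of the path. The blind forecast of 1.95 Å for C2-O5 at the transition state was 0.03 Å too short, which counts as a hit. The bond that gives way starts with C8-O5 at 1.35 Å at the reactant end of the path and is found with C8-O5 at 2.15 Å at the transition state. For this second distance, the forecast of 1.90 Å for C8-O5 was 0.25 Å too short. The third changing bond completes the four-membered arrangement with C8-N7 at 1.51 Å.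

How far each bond has come is a matter of bond orders, and a convention is needed for them: the bond orders are of Wiberg's kind, in the IAO basis and the charges are IAO charges, at B3LYP-D3(BJ)/def2-SVP. By that measure C8-O5 has made 76% of its change in bond order at the transition state, and C8-N7 has made 68% of its change in bond order. The closure of the small ring is a separate matter: C2-O5 has made 24% of its change in bond order. Along the path C2-O5 lags behind C8-N7, and along the path C2-O5 lags behind C8-O5. On average the three forming and breaking bonds stand at 56% of their change in bond order at the transition state. On the position of the saddle point, the blind forecast that the transition state would be late does not hold: the saddle point is central.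

The charge on the migrating oxygen can be followed as well. O5 carries a charge of -0.23 e on O5 at the reactant end of the path and a charge of -0.52 e on O5 at the transition state.

Energies remain, and they too need a convention: unless something else is named, an energy here is an electronic energy at M06-2X/def2-TZVP on geometries from B3LYP-D3(BJ)/def2-SVP in the gas phase, and a barrier is counted from the minimum at the reactant end of the path. The two ends of the path are separated by a 7.4 kcal/mol reaction energy in electronic energy between the minima at the two ends of the path at M06-2X/def2-TZVP//B3LYP-D3(BJ)/def2-SVP in the gas phase. For the climb to the saddle point the computation yields a barrier of 48.8 kcal/mol in electronic energy above the minimum at the reactant end of the path at M06-2X/def2-TZVP//B3LYP-D3(BJ)/def2-SVP in the gas phase. Concerning that height, the blind forecast of 42.0 kcal/mol for the barrier in electronic energy above the minimum at the reactant end of the path at M06-2X/def2-TZVP//B3LYP-D3(BJ)/def2-SVP in the gas phase was 6.8 kcal/mol too low.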